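How far does one sulfur-carbon bond have to stretch before this small ring lets go? Here is the step on the board: `C[C:2]1=[CH:9][S:5][C@H:7]1c1ccco1>>C/[C:2]([CH:9]=[S:5])=[CH:7]\c1ccco1`. The step drawn here, read from left to right, is a four-electron ring opening of a 2H-thiete.

Let us read the left side slowly. The ring has four atoms: C2, C9, S5 and C7. C2 carries the methyl group and is double-bonded to C9, which carries a hydrogen. S5 bridges C9 and C7. C7 closes the ring back to C2, and it carries a hydrogen and the furan ring.

Now the right side. The ring is gone, S5-C7 is the one bond that breaks, and no pair of separate atoms joins up. S5-C9 rises to a double bond, C2-C7 rises to a double bond, and C9-C2 drops to a single bond.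

That leaves us with questions. How long is the breaking bond at the top of the path? Have the other bonds kept pace with it? Which end of the breaking bond gathers electrons?

We take the length to begin with. The calculation starts us with S5-C7 at 1.92 Å at the reactant end of the path and brings us to S5-C7 at 2.48 Å at the transition state.

Before we grade any bond, we need one convention: by bond order is meant the Wiberg bond order in the IAO basis, by charge the IAO charge, at B3LYP-D3(BJ)/def2-SVP. S5-C7 has made 52% of its change in bond order at the transition state, and the optimised structure has a bond order of 0.50 for S5-C7. What about S5-C9, C2-C7 and C9-C2? At this same point we find a bond order of 1.30 for S5-C9, a bond order of 1.17 for C2-C7 and a bond order of 1.62 for C9-C2.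

Now for the two ends of the breaking bond. On the sulfur side we have S5 with a charge of 0.08 e at the reactant end of the path and S5 with a charge of -0.11 e at the transition state. On the carbon side we have C7 with a charge of -0.16 e at the reactant end of the path and C7 with a charge of -0.07 e at the transition state.

Where between reactant and product does this structure lie? This is a central transition state. Does anything interrupt the way there? The path runs in one stage.

We can turn to energies now, and unless the sentence names something else, read every energy as electronic energy at ωB97M-V/def2-TZVP on geometries from B3LYP-D3(BJ)/def2-SVP in the gas phase and every barrier as measured from the reactant at its lowest located minimum. How high is the climb? The calculation places the ring opening behind a 22.6 kcal/mol barrier above the reactant at its lowest located minimum, in electronic energy at ωB97M-V/def2-TZVP//B3LYP-D3(BJ)/def2-SVP in the gas phase. And where does the step end? We arrive at a -7.1 kcal/mol reaction energy between the reactant and the product, each at its lowest located minimum, in electronic energy at ωB97M-V/def2-TZVP//B3LYP-D3(BJ)/def2-SVP in the gas phase.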